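Which bonds have to be made and broken in `Br[C:5]([CH:3]=[CH2:4])=[CH2:8].CCC/[CH:7]=[N:2]/C>>CCC[C@H:7]1[CH2:4][CH:3]=[C:5](Br)[CH2:8][N:2]1C`? The new bonds are C4-C7 and C8-N2. No pair of bonded atoms comes apart in the drawing. C7-N2 drops to a single bond. C4-C3 drops to a single bond, C5-C8 drops to a single bond, and C3-C5 rises to a double bond.

What does that make of the two molecules? The atoms C4, C3, C5 and C8 come from `[CH2:4]=[CH:3][C:5](=[CH2:8])Br`, with the bromine on C5. The atoms C7 and N2 come from `CCC/[CH:7]=[N:2]/C`, with the propyl group on C7 and the methyl group on N2. The new bonds close a ring of six atoms in `CCC[C@H:7]1[CH2:4][CH:3]=[C:5](Br)[CH2:8][N:2]1C`, and its one double bond lies between C3 and C5. The step drawn here, read from left to right, is a hetero-Diels-Alder reaction of a diene with a heterodienophile.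

Which saddle point carries the barrier, and at which level was it found? The reacting atoms form a ring of six atoms at the saddle point, and its shape is exo, with propyl as the reference group. This saddle point and the minima on both sides were optimised at B3LYP-D3(BJ)/def2-SVP. The levels M06-2X/def2-TZVP and ωB97M-V/def2-TZVP are single points on those geometries.

What shift does each of these two levels bring to the barrier? The setting, unless another is named: electronic energy, B3LYP-D3(BJ)/def2-SVP, the gas phase, with a barrier measured from the separated molecules. With B3LYP-D3(BJ)/def2-SVP as the reference, M06-2X/def2-TZVP//B3LYP-D3(BJ)/def2-SVP gives a barrier, counted from the separated molecules, that is 4.8 kcal/mol higher, in electronic energy in the gas phase. The other level on those geometries has a shift of its own: with B3LYP-D3(BJ)/def2-SVP as the reference, ωB97M-V/def2-TZVP//B3LYP-D3(BJ)/def2-SVP gives a barrier, counted from the separated molecules, that is 5.7 kcal/mol higher, in electronic energy in the gas phase.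

How high, then, is the barrier itself at each level? In the calculation, on the geometries optimised at B3LYP-D3(BJ)/def2-SVP, the saddle point's and those of the minima on both sides, the barrier in electronic energy above the separated molecules in the gas phase comes to 17.3 kcal/mol at B3LYP-D3(BJ)/def2-SVP, 22.1 kcal/mol at M06-2X/def2-TZVP and 23.0 kcal/mol at ωB97M-V/def2-TZVP.

And how far apart do the two sides of the step lie at these levels? The geometry's own level assigns the step a -34.5 kcal/mol reaction energy in electronic energy between the separate, relaxed molecules of the two sides at B3LYP-D3(BJ)/def2-SVP in the gas phase. Next comes a -33.8 kcal/mol reaction energy in electronic energy between the separate, relaxed molecules of the two sides at M06-2X/def2-TZVP//B3LYP-D3(BJ)/def2-SVP in the gas phase. The remaining level closes the series with a -34.6 kcal/mol reaction energy in electronic energy between the separate, relaxed molecules of the two sides at ωB97M-V/def2-TZVP//B3LYP-D3(BJ)/def2-SVP in the gas phase.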